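Which bonds change in the step `CC(C)(c1ccc(Br)cc1)[C:3]#[CH:1].Cl[B:9](Cl)[Cl:2]>>CC(C)(c1ccc(Br)cc1)/[C:3](=[CH:1]/[B:9](Cl)Cl)[Cl:2]`, how far has each come at the transition state, and how high is the barrier?

Partner A is `[CH:1]#[C:3]C(C)(C)c1ccc(Br)cc1`, which bears C1 and C3, and partner B is `Cl[B:9](Cl)[Cl:2]`, which bears Cl2 and B9. The frontier orbitals come in first, and here the level is ωB97M-V/def2-TZVP//B3LYP-D3(BJ)/def2-SVP in the gas phase, energies are told in electronic energy and a barrier is measured from the separated molecules, save where something else is named. Partner A has the HOMO of partner A at -6.6 eV at B3LYP-D3(BJ)/def2-SVP and the LUMO of partner A at -0.6 eV at B3LYP-D3(BJ)/def2-SVP. Partner B has the HOMO of partner B at -8.6 eV at B3LYP-D3(BJ)/def2-SVP and the LUMO of partner B at -1.5 eV at B3LYP-D3(BJ)/def2-SVP. Which partner gives electrons? The gap from the HOMO of partner A to the LUMO of partner B at B3LYP-D3(BJ)/def2-SVP, 5.1 eV, is smaller than the gap from the HOMO of partner B to the LUMO of partner A at B3LYP-D3(BJ)/def2-SVP, 7.9 eV.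

As drawn, from left to right, this step is a haloboration of an alkyne, boron and the halogen adding to one side over four centres. The drawn structures name the bonds involved: C1-B9 and C3-Cl2 form, B9-Cl2 breaks, and C1-C3 goes from a triple bond to a double bond. C1 carries one hydrogen. C3 carries a carbon with two methyl groups and a bromophenyl ring. B9 keeps its other two chlorine atoms. Does boron reach C1 while the chlorine is still out of reach of C3? And where between reactant and product does the saddle point lie?

The charges are IAO charges and the bond orders are of Wiberg's kind, in the IAO basis, at B3LYP-D3(BJ)/def2-SVP. The saddle point, with a single imaginary frequency of 194i cm-1, shows lengths of 1.66 Å for C1-B9 and 2.52 Å for C3-Cl2 and 1.94 Å for B9-Cl2 at the transition state. The bond that breaks starts from a B9-Cl2 distance of 1.75 Å at the reactant end of the path, and the new bonds end at a C1-B9 distance of 1.54 Å at the product end of the path and a C3-Cl2 distance of 1.75 Å. How far has each bond come? C1-B9 has covered 68% of the way to its product bond order at the transition state, and C3-Cl2 has covered 20% of the way to its product bond order. For the bond that breaks, B9-Cl2 has covered 35% of the way to its product bond order. C1-B9 is further along than C3-Cl2 at the transition state, and at the transition state, C1-B9 is further along than B9-Cl2. The three forming and breaking bonds have made 41% of their change in bond order on average at the transition state, and the saddle point is central.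

Does charge move the way the orbital gaps point? Partner A has given up 0.39 e of charge at the transition state. The atom C3 shows C3 with a charge of -0.03 e at the reactant end of the path and C3 with a charge of 0.22 e at the transition state.

What does it cost to bend each partner into shape? The electronic distortion energy of partner A at B3LYP-D3(BJ)/def2-SVP in the gas phase, 19.9 kcal/mol, is smaller than that of partner B, 30.5 kcal/mol, and against this stands an electronic interaction energy of -45.0 kcal/mol between the two distorted partners at the transition state at B3LYP-D3(BJ)/def2-SVP in the gas phase.

How high is the barrier? The calculation gives a 10.4 kcal/mol barrier above the separated molecules, in electronic energy at ωB97M-V/def2-TZVP//B3LYP-D3(BJ)/def2-SVP in the gas phase. Where does the step end? The product lies at a reaction energy of -19.4 kcal/mol between the separate, relaxed molecules of the two sides, in electronic energy at ωB97M-V/def2-TZVP//B3LYP-D3(BJ)/def2-SVP in the gas phase.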